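The bonds to be made and those to be reduced in order carry their atom labels in the reaction as drawn, `O=[C:7]=[CH:8]F.CC[CH:3]=[O:4]>>CC[C@@H:3]1[C@@H:8](F)[C:7](=O)[O:4]1`. As drawn, from left to right, this step is a [2+2] cycloaddition of a ketene with a carbonyl compound to a beta-lactone. The ketene is fluoroketene, `O=[C:7]=[CH:8]F`. Its central carbon C7 carries two double bonds, one to an unlabelled oxygen and one to C8. C8 stands at the end of that chain and bears one fluorine and one hydrogen. The carbonyl compound is propanal, `CC[CH:3]=[O:4]`. Its carbonyl carbon C3 bears one hydrogen and an ethyl group, and its double bond runs to O4, which bears nothing else. C8-C3 forms between the fluorine-bearing carbon of the ketene and the carbonyl carbon of the aldehyde. C7-O4 forms between the central carbon of the ketene and the aldehyde oxygen. Each molecule gives up one double bond: C8-C7 drops to a single bond, and C3-O4 drops to a single bond. The double bond from C7 to the unlabelled oxygen stands on both sides of the arrow. The product, `CC[C@@H:3]1[C@@H:8](F)[C:7](=O)[O:4]1`, has one new four-membered ring, made up of three carbons and one oxygen. On that ring C3 now bears the ethyl group and one hydrogen, C8 bears the fluorine and one hydrogen, and C7 is a carbonyl carbon joined to O4. The reactants hold no stereocentre; C3 and C8 are stereocentres in the product, each drawn with a defined configuration. Gas phase, electronic energies, barriers from the separated molecules; the geometries come from B3LYP-D3(BJ)/def2-SVP. This step's barrier is 12.4 kcal/mol at B3LYP/def2-SVP and 8.3 kcal/mol at B3LYP-D3(BJ)/def2-SVP: it moves by -4.1 kcal/mol. Its class, 357 steps computed alike, has a median of -5.8 kcal/mol for that change, with eight of ten from -7.6 kcal/mol to -4.4 kcal/mol: this step lies over the upper end of that span. What to allow for on a next step of this class computed alike: 1.8 kcal/mol around the barrier at B3LYP/def2-SVP with the class's median added, as in eight of ten or more of these steps. For this step too the sum came within the allowance: 6.6 kcal/mol, 1.7 kcal/mol from its barrier at B3LYP-D3(BJ)/def2-SVP.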